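I start with what is drawn: `c1csc([C:2]#[N+:5][O-:9])c1.CO[C:1](C)=[CH2:3]>>CO[C@:1]1(C)[C:2](c2cccs2)=[N:5][O:9][CH2:3]1`.

I read the left side atom by atom. C2 carries the thiophene ring and is triply bonded to N5. N5 carries O9. N5 has the formal plus charge and O9 the formal minus charge. On the other partner, C1 carries a methoxy group and a methyl group. C3 is the methylene end of the double bond to C1.

Now the right side. C1 still carries both of its groups, and C2 still carries the thiophene ring. A five-membered ring now runs through C1, C2, N5, O9 and C3. So two bonds form: C2-C1 and O9-C3. C1-C3 drops to a single bond. C2-N5 is drawn triple on the left and double on the right.

The step drawn here, read from left to right, is a 1,3-dipolar cycloaddition of a nitrile oxide to an alkene.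

I pin down the structures next. The saddle point and the minima on both sides were optimised at B3LYP-D3(BJ)/def2-SVP in gas phase. Every other level here is a single point on those geometries. At the saddle point the reacting atoms form a ring of five atoms.

That leaves open questions. How high is the barrier on these structures? What does each of the other levels give for the same saddle point? And how far does each one stand from the geometry's own level?

I fix one convention: energies are given in electronic energy at B3LYP-D3(BJ)/def2-SVP in the gas phase and a barrier is counted from the separated molecules, unless something else is named.

I begin at home. The geometry's own level gives a 14.2 kcal/mol barrier in electronic energy above the separated molecules at B3LYP-D3(BJ)/def2-SVP in the gas phase.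

I take the other levels by name. Two of them share a basis set, so that pair comes first. The first of the pair gives a 20.9 kcal/mol barrier in electronic energy above the separated molecules at B3LYP/6-31G(d)//B3LYP-D3(BJ)/def2-SVP in the gas phase. The second of the pair gives an 11.5 kcal/mol barrier in electronic energy above the separated molecules at B3LYP-D3(BJ)/6-31G(d)//B3LYP-D3(BJ)/def2-SVP in the gas phase. One level remains, with a name and a basis set of its own. It gives a 22.0 kcal/mol barrier in electronic energy above the separated molecules at ωB97X-D/def2-TZVP//B3LYP-D3(BJ)/def2-SVP in the gas phase.

Now the far end of the step. What separates the two sides, the product against the two starting molecules? The geometry's own level has a reaction energy that comes to -37.0 kcal/mol in electronic energy between the separate, relaxed molecules of the two sides at B3LYP-D3(BJ)/def2-SVP in the gas phase. The pair comes next, beginning with a reaction energy that comes to -32.6 kcal/mol in electronic energy between the separate, relaxed molecules of the two sides at B3LYP/6-31G(d)//B3LYP-D3(BJ)/def2-SVP in the gas phase. Its second member has a reaction energy that comes to -41.8 kcal/mol in electronic energy between the separate, relaxed molecules of the two sides at B3LYP-D3(BJ)/6-31G(d)//B3LYP-D3(BJ)/def2-SVP in the gas phase. The remaining level has a reaction energy that comes to -39.1 kcal/mol in electronic energy between the separate, relaxed molecules of the two sides at ωB97X-D/def2-TZVP//B3LYP-D3(BJ)/def2-SVP in the gas phase.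

Back to the saddle point, and to my last question. I keep the same order of levels. I start with the pair: in electronic energy in the gas phase, the change from B3LYP-D3(BJ)/def2-SVP to B3LYP/6-31G(d)//B3LYP-D3(BJ)/def2-SVP raises the barrier, counted from the separated molecules, by 6.7 kcal/mol. Its second member is next: in electronic energy in the gas phase, the change from B3LYP-D3(BJ)/def2-SVP to B3LYP-D3(BJ)/6-31G(d)//B3LYP-D3(BJ)/def2-SVP lowers the barrier, counted from the separated molecules, by 2.7 kcal/mol. One shift is left: in electronic energy in the gas phase, the change from B3LYP-D3(BJ)/def2-SVP to ωB97X-D/def2-TZVP//B3LYP-D3(BJ)/def2-SVP raises the barrier, counted from the separated molecules, by 7.8 kcal/mol.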